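The heavy atoms of the bonds to be made and broken carry their labels in `C[C:7]([CH3:1])=[C:3](C)[C:9](c1ccc(C(F)(F)F)cc1)=[O:5]>>C[C:7](=[CH2:1])/[C:3](C)=[C:9](/c1ccc(C(F)(F)F)cc1)[OH:5]`: H1-C1 breaks and H1-O5 forms. The step drawn here, read from left to right, is a [1,5] sigmatropic shift of hydrogen from a methyl group, cis to the carbonyl group, to the oxygen of an enone or enal, giving a dienol. Reading the two structures atom by atom, H1 starts on C1, one of the two methyl carbons on C7, and ends on O5, the oxygen of the carbonyl group at C9. Between those two atoms runs the chain C1, C7, C3, C9, O5. Along it, C1-C7 rises to a double bond, C7-C3 drops to a single bond, C3-C9 rises to a double bond and C9-O5 drops to a single bond. C9 also carries the benzene ring with its trifluoromethyl group, and C3 and C7 each keep a methyl group; these groups stay attached to the same atoms on both sides.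

The saddle point and the minima on both sides were optimised at B3LYP-D3(BJ)/def2-SVP in the gas phase. Every other level in this discussion is a single point on those geometries. What barrier does each level give, and what reaction energy? How far does each barrier lie from the value at the geometry's own level?

Unless something else is named, an energy here is an electronic energy at B3LYP-D3(BJ)/def2-SVP in the gas phase and a barrier is counted from the reactant at its lowest located minimum. On that footing the step has a barrier that comes to 27.7 kcal/mol above the reactant at its lowest located minimum, in electronic energy at B3LYP-D3(BJ)/def2-SVP in the gas phase. Beside it stands a 10.8 kcal/mol reaction energy between the reactant and the product, each at its lowest located minimum, in electronic energy at B3LYP-D3(BJ)/def2-SVP in the gas phase.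

The basis set is the next thing to vary, with the functional of the geometry kept. One single point returns a barrier that comes to 29.4 kcal/mol above the reactant at its lowest located minimum, in electronic energy at B3LYP-D3(BJ)/def2-TZVP//B3LYP-D3(BJ)/def2-SVP in the gas phase. For the two minima the same calculation yields a 10.3 kcal/mol reaction energy between the reactant and the product, each at its lowest located minimum, in electronic energy at B3LYP-D3(BJ)/def2-TZVP//B3LYP-D3(BJ)/def2-SVP in the gas phase. Going from B3LYP-D3(BJ)/def2-SVP to B3LYP-D3(BJ)/def2-TZVP//B3LYP-D3(BJ)/def2-SVP, in electronic energy in the gas phase, raises the barrier, counted from the reactant at its lowest located minimum, by 1.7 kcal/mol.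

A further basis set with that functional gives a barrier that comes to 31.6 kcal/mol above the reactant at its lowest located minimum, in electronic energy at B3LYP-D3(BJ)/6-31G(d)//B3LYP-D3(BJ)/def2-SVP in the gas phase. Its counterpart for the two minima is a 14.9 kcal/mol reaction energy between the reactant and the product, each at its lowest located minimum, in electronic energy at B3LYP-D3(BJ)/6-31G(d)//B3LYP-D3(BJ)/def2-SVP in the gas phase. Going from B3LYP-D3(BJ)/def2-SVP to B3LYP-D3(BJ)/6-31G(d)//B3LYP-D3(BJ)/def2-SVP, in electronic energy in the gas phase, raises the barrier, counted from the reactant at its lowest located minimum, by 3.9 kcal/mol.

The remaining two levels bring in another functional, on the basis set of the geometry's own level and then on the basis set of the first single point. The former returns a barrier that comes to 30.2 kcal/mol above the reactant at its lowest located minimum, in electronic energy at ωB97X-D/def2-SVP//B3LYP-D3(BJ)/def2-SVP in the gas phase. Between the minima it yields an 11.5 kcal/mol reaction energy between the reactant and the product, each at its lowest located minimum, in electronic energy at ωB97X-D/def2-SVP//B3LYP-D3(BJ)/def2-SVP in the gas phase. Going from B3LYP-D3(BJ)/def2-SVP to ωB97X-D/def2-SVP//B3LYP-D3(BJ)/def2-SVP, in electronic energy in the gas phase, raises the barrier, counted from the reactant at its lowest located minimum, by 2.5 kcal/mol.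

The last single point comes to a barrier that comes to 31.6 kcal/mol above the reactant at its lowest located minimum, in electronic energy at ωB97X-D/def2-TZVP//B3LYP-D3(BJ)/def2-SVP in the gas phase. For the two minima it gives an 11.0 kcal/mol reaction energy between the reactant and the product, each at its lowest located minimum, in electronic energy at ωB97X-D/def2-TZVP//B3LYP-D3(BJ)/def2-SVP in the gas phase. Going from B3LYP-D3(BJ)/def2-SVP to ωB97X-D/def2-TZVP//B3LYP-D3(BJ)/def2-SVP, in electronic energy in the gas phase, raises the barrier, counted from the reactant at its lowest located minimum, by 3.9 kcal/mol.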